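`[CH2:1]=[O+:4][O-:3].Brc1ccc([CH:8]=[CH2:5])cc1`

Which bonds have to be made and which broken? You need C1-C5 and O3-C8 as new bonds, and you can read them off the reaction as drawn: `[CH2:1]=[O+:4][O-:3].Brc1ccc([CH:8]=[CH2:5])cc1>>Brc1ccc([C@H:8]2[O:3][O:4][CH2:1][CH2:5]2)cc1`. As drawn, from left to right, this step is a 1,3-dipolar cycloaddition of a carbonyl oxide to an alkene. Start on the left. What is `[CH2:1]=[O+:4][O-:3]`? It is the carbonyl oxide, a chain of three heavy atoms: C1, a methylene carbon with two hydrogens, is double-bonded to O4, which carries the formal positive charge, and O4 is single-bonded to the terminal O3, which carries the formal negative charge. Its partner, `[CH2:5]=[CH:8]c1ccc(Br)cc1`, is a benzene ring with a bromine opposite a vinyl group. In that vinyl group C8 stands on the ring and holds one hydrogen, and C5 is the methylene end with two hydrogens. What do you find on the right? One molecule, `Brc1ccc([C@@H:8]2[CH2:5][CH2:1][O:4][O:3]2)cc1`, with no formal charges. Its ring has five members, three carbons and two adjacent oxygens. C1-C5 joins the two methylene carbons, and O3-C8 joins the terminal oxygen to the carbon on the benzene ring. C1-O4 drops to a single bond, and C5-C8 drops to a single bond. Does any bond break outright? None does. C8 now carries the bromine-bearing ring, one hydrogen, O3 and C5, and it is drawn with a defined configuration. By reaction energy is meant the difference between the separate, relaxed molecules of the two sides; the geometries come from B3LYP-D3(BJ)/def2-SVP and stay the same at both levels; the comparison is of electronic energies in the gas phase. The reaction energy of this step is -65.7 kcal/mol at B3LYP-D3(BJ)/def2-SVP, -59.0 kcal/mol at B3LYP-D3(BJ)/def2-TZVP: the reaction energy shifts by +6.7 kcal/mol. Among the 241 steps counted for this class, the shift has its median at +7.1 kcal/mol; +6.5 kcal/mol to +8.1 kcal/mol holds eight of ten; among those counted, this step lies inside that span. On a further step of the class, the reaction energy at B3LYP-D3(BJ)/def2-TZVP is estimated as the one at B3LYP-D3(BJ)/def2-SVP plus 7.1 kcal/mol, usually to within 1.0 kcal/mol, as far as that span reaches from the median; the margin is on the shift between the two levels alone, not on how accurate either level is. Applied to this step, the rule turns -65.7 kcal/mol into -58.6 kcal/mol (plus 7.1 kcal/mol), where B3LYP-D3(BJ)/def2-TZVP gives -59.0 kcal/mol, 0.4 kcal/mol away, inside the margin.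

How often such an estimate holds was counted on some computed cases of the class; for further cases it may hold less often.

On the same geometries the more reliable ωB97M-V/def2-TZVP gives this step a reaction energy of -70.1 kcal/mol.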